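`CS(=O)(=O)[N:6]=[N+:9]=[N-:5].COC[C:8](C(=O)OC)=[CH2:1]`

Ring to keep in view: at the saddle point the reacting atoms N6, N9, N5, C8 and C1 form a ring of five atoms, and every bond change of this step lies inside it. As drawn, the step is `CS(=O)(=O)[N:6]=[N+:9]=[N-:5].COC[C:8](C(=O)OC)=[CH2:1]>>COC[C@:8]1(C(=O)OC)[N:5]=[N:9][N:6](S(C)(=O)=O)[CH2:1]1`. As drawn, from left to right, this step is a 1,3-dipolar cycloaddition of an azide to an alkene.

N6 is the azide nitrogen that carries the sulfonyl group, N9 is the central nitrogen and N5 the terminal one. On the alkene, C1 is the methylene end, and C8 carries the ester group and the methoxymethyl arm. Two bonds form, N6-C1 and N5-C8. C1-C8 drops to a single bond, and so does N6-N9. The product has a five-membered ring of C8, N5, N9, N6 and C1, with C8 as a quaternary ring carbon.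

The geometries come from B3LYP-D3(BJ)/def2-SVP: the saddle point and the minima on both sides were optimised there, and each other level is a single point on those geometries. Open for me: how much does the barrier differ from level to level, and how high is it at each? And what is the reaction energy at each level?

Barriers are counted from the separated molecules; unless something else is named they are given in electronic energy, in the gas phase, at B3LYP-D3(BJ)/def2-SVP. Of the other three levels, two share a basis set, and the third keeps the basis set of the geometry with another functional. The shared basis set comes first, the plain level and then the one with the dispersion term. For the first of the pair, in electronic energy in the gas phase, the change from B3LYP-D3(BJ)/def2-SVP to B3LYP/6-31G(d)//B3LYP-D3(BJ)/def2-SVP raises the barrier, counted from the separated molecules, by 9.7 kcal/mol. For the second, in electronic energy in the gas phase, the change from B3LYP-D3(BJ)/def2-SVP to B3LYP-D3(BJ)/6-31G(d)//B3LYP-D3(BJ)/def2-SVP moves the barrier, counted from the separated molecules, by 0.9 kcal/mol, which counts as about the same. And for the remaining functional, in electronic energy in the gas phase, the change from B3LYP-D3(BJ)/def2-SVP to PBE0-D3(BJ)/def2-SVP//B3LYP-D3(BJ)/def2-SVP moves the barrier, counted from the separated molecules, by 0.5 kcal/mol, which counts as about the same.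

Now the barriers themselves, in that same order, behind the geometry's own level. With the saddle point and the minima on both sides kept as optimised at B3LYP-D3(BJ)/def2-SVP, the barrier in electronic energy above the separated molecules in the gas phase comes to 9.6 kcal/mol at B3LYP-D3(BJ)/def2-SVP, 19.3 kcal/mol at B3LYP/6-31G(d), 8.7 kcal/mol at B3LYP-D3(BJ)/6-31G(d) and 10.1 kcal/mol at PBE0-D3(BJ)/def2-SVP.

Now the reaction energies, in the same order of levels. In the calculation, the geometry's own level comes to a -26.4 kcal/mol reaction energy in electronic energy between the separate, relaxed molecules of the two sides at B3LYP-D3(BJ)/def2-SVP in the gas phase. The first of the pair has a -17.8 kcal/mol reaction energy in electronic energy between the separate, relaxed molecules of the two sides at B3LYP/6-31G(d)//B3LYP-D3(BJ)/def2-SVP in the gas phase. The second has a -27.1 kcal/mol reaction energy in electronic energy between the separate, relaxed molecules of the two sides at B3LYP-D3(BJ)/6-31G(d)//B3LYP-D3(BJ)/def2-SVP in the gas phase. The last entry in my notes is a -33.7 kcal/mol reaction energy in electronic energy between the separate, relaxed molecules of the two sides at PBE0-D3(BJ)/def2-SVP//B3LYP-D3(BJ)/def2-SVP in the gas phase.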